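The question is what barrier each of the two orientations of the addition of `C#[N+][NH-]` to `C/C=C\C1OCCO1` has, and how their transition states compare.

The answer begins with the structures as drawn. In `[CH:1]#[N+:3][NH-:7]` there is a chain of three heavy atoms. C1 carries one hydrogen and is joined by a triple bond to N3, which bears the formal positive charge. N7, at the other end of the chain, bears the formal negative charge and one hydrogen. In `C/[CH:5]=[CH:8]\C1OCCO1` the double bond joins C5 and C8, and each of these carbons has one hydrogen. C5 carries a methyl group. C8 carries a cyclic acetal, a ring of five atoms with two oxygens, and the ring carbon between those oxygens is the one attached to C8. The methyl group and the acetal stand cis on the double bond. The two ends of the alkene differ and the two ends of the other partner differ, so they can meet in two ways.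

Path 1 is `[CH:1]#[N+:3][NH-:7].C/[CH:5]=[CH:8]\C1OCCO1>>C[C@@H:5]1[CH:1]=[N:3][NH:7][C@@H:8]1C1OCCO1`, in which C1-C5 and N7-C8 form. Path 2 is `[CH:1]#[N+:3][NH-:7].C/[CH:5]=[CH:8]\C1OCCO1>>C[C@H:5]1[NH:7][N:3]=[CH:1][C@H:8]1C1OCCO1`, in which C1-C8 and N7-C5 form. Two bonds form on each path, and on each C5-C8 drops to a single bond and C1-N3 drops from a triple to a double bond. Each path closes a ring of five atoms from C1, N3, N7, C5 and C8. The product of path 1, `C[C@@H:5]1[CH:1]=[N:3][NH:7][C@@H:8]1C1OCCO1`, has the methyl-bearing carbon joined to C1 and the acetal-bearing carbon joined to N7. The product of path 2, `C[C@H:5]1[NH:7][N:3]=[CH:1][C@H:8]1C1OCCO1`, has the methyl-bearing carbon joined to N7 and the acetal-bearing carbon joined to C1.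

The forecaster reasoned that the occupied orbital of the nitrile imine would be the one to count, with its largest lobe at C1. The forecaster argued that the acetal group would withdraw mildly by induction. It reasoned that the empty orbital of the alkene would then be larger on C5. The forecaster thought that this would favour the pairing of C1 with C5 in path 1. The forecaster judged that C1 would reach the methyl-bearing C5 more readily than the acetal-bearing C8. The forecaster expected that path 1 would have the lower barrier and that the gap would be small.

What follows is electronic energy at ωB97M-V/def2-TZVP on geometries from B3LYP-D3(BJ)/def2-SVP in the gas phase, with each barrier counted from the separated molecules, wherever nothing else is named. On the order of the two paths: the blind forecast that path 1 would have the lower barrier does not hold: the barrier in electronic energy above the separated molecules at ωB97M-V/def2-TZVP//B3LYP-D3(BJ)/def2-SVP in the gas phase on path 1, 7.7 kcal/mol, is higher than that on path 2, 6.3 kcal/mol. The blind forecast of 1.5 kcal/mol for the gap by which path 1 would lie below the other, both barriers taken in electronic energy above the separated molecules at ωB97M-V/def2-TZVP//B3LYP-D3(BJ)/def2-SVP in the gas phase, came out 2.9 kcal/mol too large. In the calculation, the barrier in electronic energy above the separated molecules at ωB97M-V/def2-TZVP//B3LYP-D3(BJ)/def2-SVP in the gas phase of path 2 lies 1.4 kcal/mol below that of path 1. Path 2 is favoured over path 1, of the paths computed.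

Now to the transition states. By bond order is meant the Wiberg bond order in the IAO basis, by charge the IAO charge, at B3LYP-D3(BJ)/def2-SVP. At the transition state of each path the reacting atoms form a ring of five atoms. On path 1, C1-C5 has covered 25% of the way to its product bond order at the transition state of path 1, and N7-C8 has covered 22% of the way to its product bond order. C1-C5 and N7-C8 are about equally far along at the transition state of path 1. Then path 2, with its own pair of bonds: C1-C8 has covered 25% of the way to its product bond order at the transition state of path 2, and N7-C5 has covered 22% of the way to its product bond order. C1-C8 and N7-C5 are about equally far along at the transition state of path 2. As for the position on the path, the transition state is early in both paths.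

What charges do the reacting atoms carry there? At the nitrogen end, the charge on N7 at the transition state of path 1, -0.35 e, is more positive than that at the transition state of path 2, -0.38 e. The alkene carbons of path 1 show a charge of -0.13 e on C5 at the transition state of path 1 and a charge of -0.15 e on C8. Those of path 2 show a charge of -0.10 e on C5 at the transition state of path 2 and a charge of -0.18 e on C8.

As for the overall reaction on the two paths, the reaction energy in electronic energy between the separate, relaxed molecules of the two sides at ωB97M-V/def2-TZVP//B3LYP-D3(BJ)/def2-SVP in the gas phase on path 1, -70.1 kcal/mol, and that on path 2, -70.4 kcal/mol, are about the same. One comparison of the barriers remains. The barrier in electronic energy above the separated molecules at B3LYP-D3(BJ)/def2-SVP in the gas phase on path 2, 2.9 kcal/mol, is lower than that on path 1, 4.2 kcal/mol.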